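Note to self, one step to keep in my head: `FC(F)[CH2:5][OH:7].CC(C)CC[CH:6]=[O:1]>>FC(F)[CH:5]=[O:7].CC(C)CC[CH2:6][OH:1]`.

The forecaster's first thought was that H5 would leave C5 as a hydride bound for C6 while H7 would cross from O7 to O1 as a proton.

As drawn, from left to right, this step is an uncatalysed transfer of two hydrogens from an alcohol to a carbonyl group.

Partner A is `[OH:7][CH2:5]C(F)F`, which bears H7, C5, O7 and H5, and partner B is `CC(C)CC[CH:6]=[O:1]`, which bears O1 and C6.

Reading the drawing: C5 carries the difluoromethyl group, and C6 carries a branched alkyl chain. Two bonds form, H5-C6 and H7-O1. Two break, H5-C5 and O7-H7. C5-O7 gains double-bond character and C6-O1 drops to a single bond.

Back to the forecast, in the order it went. The forecaster reasoned that a transfer with no catalyst would be costly because both hydrogens would have to shift at once and no acid would activate O1. The forecaster thought that the difluoromethyl group on C5 would make C5 a poor hydride donor and that the fluorines would destabilize the new carbonyl at C5. It judged that the electron-donating alkyl chain on C6 would hold the aldehyde back as a hydride acceptor. The forecaster concluded that the step should run uphill overall. The fluorines should make the hydroxyl on O7 more acidic and help the proton transfer, but the forecaster argued that the hydride transfer would carry the energetics. The forecaster inferred a figure for the barrier from these arguments. The forecaster reasoned that an uphill step should place the transition state on the product side. It expected both breaking bonds to be clearly stretched at that point and guessed a length for each. It expected H7 to be already shared with O1. The forecaster concluded that the transition state would be late.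

Now the calculation, starting with the conventions so I don't mix them up later: energies are given in electronic energy at ωB97M-V/def2-TZVP//B3LYP-D3(BJ)/def2-SVP in the gas phase and a barrier is counted from the complex of the two partners, unless something else is named. The overall shape comes straight away: the path has a single stage. Between the two ends of that path the calculation places a reaction energy of 9.1 kcal/mol between the minima at the two ends of the path, in electronic energy at ωB97M-V/def2-TZVP//B3LYP-D3(BJ)/def2-SVP in the gas phase.

What does it take to bend the two partners into their saddle-point shapes, and what comes back from their contact? The 57.7 kcal/mol of electronic energy to distort partner A, the 16.1 kcal/mol of electronic energy to distort partner B and the electronic interaction energy of -49.5 kcal/mol between them add up to the barrier of 24.3 kcal/mol in electronic energy above the separated molecules at B3LYP-D3(BJ)/def2-SVP in the gas phase. As for the frontier orbitals, the gap from the HOMO of partner B to the LUMO of partner A at B3LYP-D3(BJ)/def2-SVP, 7.8 eV, is larger than the gap from the HOMO of partner A to the LUMO of partner B at B3LYP-D3(BJ)/def2-SVP, 7.2 eV.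

How high is the saddle point? The climb comes out as a barrier of 38.6 kcal/mol above the complex of the two partners, in electronic energy at ωB97M-V/def2-TZVP//B3LYP-D3(BJ)/def2-SVP in the gas phase. The blind forecast of 39.0 kcal/mol for the barrier in electronic energy above the complex of the two partners at ωB97M-V/def2-TZVP//B3LYP-D3(BJ)/def2-SVP in the gas phase turned out 0.4 kcal/mol too high, which counts as a hit.

On to the geometry, bond by bond. For the bond from C5 to the migrating hydrogen, the path opens with H5-C5 measuring 1.11 Å at the reactant end of the path and passes through H5-C5 measuring 1.32 Å at the transition state. The forecast of 1.40 Å for H5-C5 turned out 0.08 Å too long, which counts as a hit.

The other breaking bond is O7-H7: the path opens with O7-H7 measuring 0.98 Å at the reactant end of the path and passes through O7-H7 measuring 1.26 Å at the transition state. The forecast of 1.20 Å for O7-H7 turned out 0.06 Å too short, which counts as a hit.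

On the forming side the saddle point has H5-C6 measuring 1.35 Å and H7-O1 measuring 1.14 Å. The product end of the path has H5-C6 measuring 1.11 Å at the product end of the path and H7-O1 measuring 0.97 Å.

Now for bond orders and charges. The charges are IAO charges and the bond orders are of Wiberg's kind, in the IAO basis, at B3LYP-D3(BJ)/def2-SVP. Around H5, the saddle point has H5-C5 with a bond order of 0.48 at the transition state beside H5-C6 with a bond order of 0.44. Around H7, it has O7-H7 with a bond order of 0.37 beside H7-O1 with a bond order of 0.50. The two carbon-oxygen bonds stand with C5-O7 with a bond order of 1.35 and C6-O1 with a bond order of 1.30.

Now the two carbons, each read at both points of the path. The alcohol carbon goes from C5 with a charge of -0.05 e at the reactant end of the path to C5 with a charge of 0.10 e at the transition state. The carbonyl carbon goes from C6 with a charge of 0.29 e at the reactant end of the path to C6 with a charge of 0.16 e at the transition state.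

Where does all this put the saddle point along the path? H5-C5 and H5-C6 are about equally far along at the transition state. Likewise, at the transition state, O7-H7 and H7-O1 are about equally far along. Along the path H7-O1 and H5-C6 change together. Over all four bonds, the four forming and breaking bonds have made 52% of their change in bond order on average at the transition state, and the calculation adds a synchronicity of 0.94 at the transition state. The blind forecast that the transition state would be late does not hold: this is a central transition state.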